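`[N:8]1([C:5](=[O:9])CCC(F)(F)F)[CH2:7][CH2:6][CH:1]([c:3]2nc(-c3sccc3)on2)[CH2:4][CH2:2]1`

I see a piperidine ring, an oxadiazole ring and a thiophene ring. C1 of the piperidine bonds to C3 of the oxadiazole. The far carbon of the oxadiazole carries the thiophene. N8 carries the acyl carbon C5, with O9 on it and a trifluoropropyl chain behind it. Here is the drawing: `[N:8]1([C:5](=[O:9])CCC(F)(F)F)[CH2:7][CH2:6][CH:1]([c:3]2nc(-c3sccc3)on2)[CH2:4][CH2:2]1`. I trace the moving atoms around the ring: C2-C4-C1-C6-C7-N8. The step is a piperidine ring passing out of its chair. I note where the calculation came from. The energies and structures rest on OrbMol v2 (a neural network potential). C3 on C1 is equatorial in the starting chair. The ring starts as a chair and ends as a boat-like form.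

The forecaster saw N8 held flat by its link to the carbonyl C5-O9 and reasoned that the ring around it had lost some torsional strain. The forecaster therefore took the cyclohexane picture as a starting point and trimmed both the barrier and the endpoint a little. The amide, the forecaster reasoned, had to stay conjugated throughout, which left the torsions about N8 little changed and placed the main puckering at the C4-C1-C6 end. Near-eclipsing along the carbon-carbon bonds at the saddle, the forecaster judged, set the barrier. The oxadiazole ring looked likely to add only a small penalty, from gauche contacts with ring hydrogens. The forecaster took the thiophene and the trifluoropropyl chain as spectators and judged the relief around C2 and C7 minor.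

Now I turn to the calculation. The potential stands in for ωB97M-V/def2-TZVPD. I check the geometry first. The total of the bond angles around N8 goes from about 360° in the chair to 360° at the transition state and to about 360° in the boat-like form. At the saddle point the tilt about C5-N8, counted from flat, comes to about 0°. Now I read the energies. Numbers mean gas-phase electronic energy, measured from the starting form. The ring needs a climb of 7.0 kcal/mol to the saddle point. The barrier belongs to one starting conformer. For the barrier the guess stood at 10.0 kcal/mol, 3.0 kcal/mol too high. The second minimum sits 3.6 kcal/mol above the first. The guess for the end minus the start, 4.6 kcal/mol, lay 1.0 kcal/mol too high. The end form holds a barrier of 3.4 kcal/mol for the way back. This is the first leg of a ring inversion; the way on to the other chair was not computed.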